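`C=C/[CH:6]=[CH:8]\[CH:9]=[CH:1]/[CH2:5]c1ccoc1>>C=C[CH2:6]/[CH:8]=[CH:9]\[CH:1]=[CH:5]\c1ccoc1`

`C=C/[CH:6]=[CH:8]\[CH:9]=[CH:1]/[CH2:5]C1CCC1>>C=C[CH2:6]/[CH:8]=[CH:9]\[CH:1]=[CH:5]\C1CCC1`

The pair shown is made of two reactions of a single class: each time, from left to right as drawn, a [1,5]-sigmatropic hydrogen shift.

Both reactions share one open carbon chain and one set of bond changes. Each left-hand side is a chain with three carbon-carbon double bonds in a row, the terminal vinyl group, then the double bonds between C6 and C8 and between C9 and C1, and it ends at the saturated carbon C5, which carries H5. On each right-hand side the vinyl group stands apart from the other two double bonds: it is attached to C6, now a saturated carbon that carries the former H5, and the remaining pair of double bonds runs from C8 to C5. The bond H5-C6 forms and H5-C5 breaks. C9-C8 rises to a double bond and C5-C1 rises to a double bond; C8-C6 drops to a single bond and C1-C9 drops to a single bond. The one group that is changed sits on C5 on both sides, directly on an atom whose bonds change. In the 3-furyl member that group is a five-membered ring of four carbons and one oxygen, attached through a ring carbon with one carbon between it and the oxygen. In the cyclobutyl member it is a four-membered ring of carbons, attached through one of them.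

Right-hand side less left-hand side, taken between the reactant and the product, each at its lowest located minimum: that is either member's reaction energy; lower means more negative or less positive, and a lower member is named only where the two differ by more than 1.0 kcal/mol; at neither level is a structure relaxed again: reactants and products stand as optimised at B3LYP-D3(BJ)/def2-SVP; gas phase and electronic energy are common to the four reaction energies.

Taken at B3LYP-D3(BJ)/def2-SVP, the reaction energy is 0.1 kcal/mol in the 3-furyl member's case and 4.9 kcal/mol in the cyclobutyl member's; the difference comes to 4.8 kcal/mol, and the lower value belongs to the 3-furyl member.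

At B3LYP-D3(BJ)/def2-TZVP the reaction energy of the 3-furyl member is -0.2 kcal/mol and that of the cyclobutyl member 4.1 kcal/mol; the 3-furyl member's reaction energy is the lower of the two, by 4.3 kcal/mol.

Subtracting the 3-furyl member's reaction energy from the cyclobutyl member's gives the energy of a formal exchange: the cyclobutyl member's reaction forwards, the 3-furyl member's backwards.

The step from B3LYP-D3(BJ)/def2-SVP to B3LYP-D3(BJ)/def2-TZVP changes the reaction energy of the 3-furyl member by -0.3 kcal/mol and that of the cyclobutyl member by -0.8 kcal/mol: the difference goes from +4.8 kcal/mol to +4.3 kcal/mol, a change of 0.5 kcal/mol.

For 243 counted pairs from 139 reactions of the class, the median sizes are 0.4 kcal/mol for the shift of a reaction energy and 0.3 kcal/mol for the change of a difference; in eight pairs out of ten the change stays at 0.6 kcal/mol or less; ranking is possible at B3LYP-D3(BJ)/def2-SVP for 143 pairs: at B3LYP-D3(BJ)/def2-TZVP the ranking comes out the same in 124, opposite in none, too close to call in 19; this pair is one of the pairs counted for the class.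

In the case of one more pair from this class, the difference at B3LYP-D3(BJ)/def2-SVP serves as the estimate at B3LYP-D3(BJ)/def2-TZVP, to within 0.6 kcal/mol eight times out of ten; in 124 of the 143 ranked pairs the lower member stays the same; single reaction energies are shifted more, but less than twice as much: 0.4 kcal/mol against 0.3 kcal/mol in the median; whether either level is right in itself, these counts do not say.

This pair: a change of 0.5 kcal/mol in the difference, within the 0.6 kcal/mol that covers eight pairs in ten; and the 3-furyl member keeps the lower reaction energy from B3LYP-D3(BJ)/def2-SVP to B3LYP-D3(BJ)/def2-TZVP.

How often such an estimate holds was counted on some computed cases of the class; for further cases it may hold less often.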